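Let us start with what stands on the board. The diene `C/[CH:6]=[CH:1]/[CH:5]=[CH:2]/OC` carries a methoxy group on C2 and a methyl group on C6, its two ends. The partner is `C[CH:8]=[O:7]`, with a methyl group on the carbonyl carbon C8 next to O7. C6-C8 forms and C2-O7 forms. C6-C1 drops to a single bond, C5-C2 drops to a single bond, C8-O7 drops to a single bond, and C1-C5 rises to a double bond. The product `CO[C@@H]1C=C[C@H](C)[C@H](C)O1` is a six-membered ring that holds the oxygen.

How high is the climb, judged from the drawing alone? The forecaster reasoned that the methoxy group pushes electron density toward the far end of the diene, and that this end should attack the carbonyl carbon. It reasoned that the pairing of ends would suit both partners. The forecaster judged an aldehyde without a catalyst to be a weak electrophile, so it expected a barrier above that of an activated carbon dienophile and below that of a bare diene. For the reaction energy, the forecaster argued that a strong carbonyl pi bond is given up, so the release should stay under that of an all-carbon ring closure.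

Now we need a convention: unless something else is named, an energy here is an electronic energy at ωB97M-V/def2-TZVP on geometries from B3LYP-D3(BJ)/def2-SVP in the gas phase, and a barrier is counted from the separated molecules. For this saddle point, an endo ring of six reacting atoms, we write down a barrier in electronic energy above the separated molecules at ωB97M-V/def2-TZVP//B3LYP-D3(BJ)/def2-SVP in the gas phase that comes to 20.2 kcal/mol. On the height of the climb: the blind forecast of 24.0 kcal/mol for the barrier in electronic energy above the separated molecules at ωB97M-V/def2-TZVP//B3LYP-D3(BJ)/def2-SVP in the gas phase lies 3.8 kcal/mol over the calculated value. Across the whole step we get a reaction energy of -27.0 kcal/mol in electronic energy between the separate, relaxed molecules of the two sides at ωB97M-V/def2-TZVP//B3LYP-D3(BJ)/def2-SVP in the gas phase. The blind forecast of -21.0 kcal/mol for the reaction energy in electronic energy between the separate, relaxed molecules of the two sides at ωB97M-V/def2-TZVP//B3LYP-D3(BJ)/def2-SVP in the gas phase lies 6.0 kcal/mol over the calculated value.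

Next we ask from where we count. With the other zero the same saddle point has a barrier in electronic energy above the complex of the two partners at ωB97M-V/def2-TZVP//B3LYP-D3(BJ)/def2-SVP in the gas phase that comes to 21.6 kcal/mol. At the level of the geometries, counted from the complex of the two partners the barrier in electronic energy at B3LYP-D3(BJ)/def2-SVP in the gas phase is 3.0 kcal/mol higher than counted from the separated molecules. The depth of the complex is no sharp number here: in a double-zeta basis close partners borrow each other's basis functions, and that lowers both the complex and the transition state by a few kcal/mol against the separated molecules.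

Then the level, with the geometries left as they are: on the geometries optimised at B3LYP-D3(BJ)/def2-SVP, the saddle point's and those of the minima on both sides, the barrier in electronic energy above the separated molecules in the gas phase comes to 15.8 kcal/mol at B3LYP-D3(BJ)/def2-SVP, 19.4 kcal/mol at B3LYP-D3(BJ)/def2-TZVP, 19.1 kcal/mol at M06-2X/6-311+G(d,p), 16.5 kcal/mol at PBE0-D3(BJ)/def2-TZVP and 20.2 kcal/mol at ωB97M-V/def2-TZVP. Against the geometry's own level we go one by one: set against B3LYP-D3(BJ)/def2-SVP, B3LYP-D3(BJ)/def2-TZVP//B3LYP-D3(BJ)/def2-SVP raises the barrier, counted from the separated molecules, by 3.5 kcal/mol, both in electronic energy in the gas phase. Likewise, set against B3LYP-D3(BJ)/def2-SVP, M06-2X/6-311+G(d,p)//B3LYP-D3(BJ)/def2-SVP raises the barrier, counted from the separated molecules, by 3.2 kcal/mol, both in electronic energy in the gas phase. And for the remaining functional, set against B3LYP-D3(BJ)/def2-SVP, PBE0-D3(BJ)/def2-TZVP//B3LYP-D3(BJ)/def2-SVP moves the barrier, counted from the separated molecules, by 0.6 kcal/mol, which counts as about the same, both in electronic energy in the gas phase.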